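Read the groups off the drawing, `C=[CH:4]CC(O)CO.O=[C:9]=[NH:6]>>C=[C:4](CC(O)CO)[C:9](=O)[NH2:6]`: C4 carries H4 and a double bond to a methylene end, and C9 carries an oxygen and N6. The steps classed with this one are steps that start from two molecules, taken from a public data set and computed anew; they share one pattern of bonds with it: a carbon-carbon bond forms, a hydrogen-nitrogen bond forms, a carbon-hydrogen bond breaks and a carbon-nitrogen double bond becomes a single bond. Membership goes by the changing bonds and by which of them share an atom, not by what else the molecules bear; the largest member has 10 non-hydrogen atoms.

What are the two molecules? The one with C4 is an alkene diol, an open chain of five carbons with a double bond at one end and hydroxyl groups on the two carbons at the other. C4 is the inner carbon of that double bond. Its third neighbour is a methylene link, which leads to a carbon bearing a hydroxyl group, and that carbon in turn bears a hydroxymethyl group. The partner is isocyanic acid, three heavy atoms in a row: oxygen, C9 and N6, with C9 doubly bonded to each of its neighbours and one hydrogen on N6.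

Which bonds change? The C4-H4 bond breaks and the N6-H4 bond forms. In the same step the new C9-C4 bond forms, and C9-N6 drops to a single bond. And at the saddle point? There C4, C9, N6 and H4 form a ring of four atoms.

What is new in the product? C4 now bears C9 where H4 stood, and C9 is the carbonyl carbon of a primary amide. N6 now bears two hydrogens, and H4 is one of them.

Barriers from the separated molecules, in electronic energy, in the gas phase, on geometries optimised at B3LYP-D3(BJ)/def2-SVP. At B3LYP-D3(BJ)/def2-SVP this step's barrier is 51.9 kcal/mol, at ωB97M-V/def2-TZVP 58.7 kcal/mol: a move by +6.8 kcal/mol. The class's own record, 76 steps computed alike: a median move of +3.7 kcal/mol, eight of ten from +1.5 kcal/mol to +6.8 kcal/mol: this step lies at the upper edge of that span. What carries over to a next step computed alike is the barrier at B3LYP-D3(BJ)/def2-SVP plus the class's median, with an allowance of 3.1 kcal/mol, as an estimate of the barrier at ωB97M-V/def2-TZVP: in the class itself that held for eight of ten or more of the steps. This step's own two misses: 6.8 kcal/mol with nothing added, 3.1 kcal/mol with the median added (55.6 kcal/mol against 58.7 kcal/mol); the second is within the allowance. This step is one of the 76 steps counted.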